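In the reaction `Fc1cccc([N+:1]([CH-:6][CH:9]=[CH2:4])=[CH2:7])c1>>Fc1cccc([N:1]2[CH:6]=[CH:9][CH2:4][CH2:7]2)c1`, the nitrogen N1 bears an aryl ring with a fluorine meta to it, and this ring takes part in none of the bonds that change. As drawn, from left to right, this step is a 1,5-electrocyclisation of a C-vinyl azomethine ylide.

In the reactant, N1 carries a positive formal charge and has three substituents: the aryl ring, a double bond to the methylene carbon C7, and a single bond to C6. C6 bears one hydrogen and the negative formal charge. C6 is also bonded to C9, and C9 is doubly bonded to the terminal methylene carbon C4, so the vinyl group stands on C6. The reacting atoms form an open chain of five: C7, N1, C6, C9 and C4. C7 and C4 are its two ends, and each bears two hydrogens and no other substituent. C9 bears one hydrogen. The aryl ring on N1 is thus the one substituent on the chain apart from hydrogen.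

A new bond C7-C4 forms between the two ends of the chain. C6-C9 rises to a double bond. N1-C7 drops to a single bond, and C9-C4 also drops to a single bond. Both formal charges are lost. The product `Fc1cccc([N:1]2[CH:6]=[CH:9][CH2:4][CH2:7]2)c1` is a neutral molecule with a new five-membered ring of one nitrogen and four carbons. In this ring, N1 now bears three single bonds, one of them to the aryl ring. C6 and C9 are the two alkene carbons, and C4 and C7 are methylene carbons.

Barriers from the reactant at its lowest located minimum, in electronic energy, in the gas phase, on geometries optimised at B3LYP-D3(BJ)/def2-SVP. The barrier of this step: 8.6 kcal/mol at M06-2X/def2-TZVP; 7.1 kcal/mol at ωB97M-V/def2-TZVP; the move, -1.5 kcal/mol. Of its class 93 steps are computed alike: for them that move has a median of -1.6 kcal/mol, and eight of ten lie between -2.4 kcal/mol and -1.4 kcal/mol: this step lies inside that span. Add the class's median to a barrier at M06-2X/def2-TZVP: in eight of ten or more of these steps the sum lay within 0.8 kcal/mol of the barrier at ωB97M-V/def2-TZVP; on a next step of the class allow for as much. This step's own sum, 7.0 kcal/mol, misses its barrier at ωB97M-V/def2-TZVP by 0.1 kcal/mol: within the allowance; without the median added the miss is 1.5 kcal/mol; this step is one of the 93 steps counted.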